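What sits on and next to the reacting atoms of `COC(=O)[C:10]1=[CH:4][CH:9]=[C:6](C)[CH2:1][S:5](=O)(=O)[CH2:2]1`? The sulfur S5 carries two oxygens and stands between two methylene carbons, C1 and C2. The carbon bonded to C1 is C6, which bears a methyl group. The carbon bonded to C2 is C10, which bears the methyl ester group. Each of C6 and C10 is also a carbon of a ring double bond.

How large is the ring in this reactant? It holds seven atoms: six carbons and one sulfur.

What stands on the other side of the arrow? There are two molecules, `COC(=O)[C:10](/[CH:4]=[CH:9]\[C:6](C)=[CH2:1])=[CH2:2]` and `O=[S:5]=O`.

The step drawn here, read from left to right, is a cheletropic loss of sulfur dioxide from a 2,7-dihydrothiepine 1,1-dioxide to a hexa-1,3,5-triene whose middle double bond is cis along the chain.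

Which bonds are gone? C1-S5 breaks and C2-S5 breaks, and S5 leaves with its two oxygens. The ring is open on the product side.

Which bonds are new? No bond joins two atoms that were apart in the reactant. Among the carbons, C1-C6 rises to a double bond, C9-C4 rises to a double bond, and C10-C2 rises to a double bond. C6-C9 drops to a single bond, and C4-C10 drops to a single bond.

What are the ends of the new chain? C1 and C2 are its two methylene ends.

Reaction energies are differences between the separate, relaxed molecules of the two sides; the energies are electronic, in the gas phase; the geometries come from B3LYP-D3(BJ)/def2-SVP and stay the same at both levels.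

At B3LYP-D3(BJ)/def2-SVP this step's reaction energy is 22.0 kcal/mol; at B3LYP-D3(BJ)/def2-TZVP it is 24.8 kcal/mol, a shift of +2.8 kcal/mol.

For this class (137 counted steps), the same change of level shifts the reaction energy by +3.2 kcal/mol in the median, by +1.7 kcal/mol to +3.9 kcal/mol in eight of ten; among those counted, this step lies inside that span.

For a further step of this class, the reaction energy at B3LYP-D3(BJ)/def2-TZVP is estimated as the one at B3LYP-D3(BJ)/def2-SVP plus 3.2 kcal/mol, give or take 1.5 kcal/mol, as far as that span reaches from the median; that margin is on the change of level alone.

On this step: 22.0 kcal/mol plus 3.2 kcal/mol gives 25.2 kcal/mol; the calculation at B3LYP-D3(BJ)/def2-TZVP has 24.8 kcal/mol, a gap of 0.4 kcal/mol, inside the margin; the rule aside, 2.8 kcal/mol separates the value at B3LYP-D3(BJ)/def2-SVP from the value at B3LYP-D3(BJ)/def2-TZVP.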